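`C[C:7](=O)[C:2](C)(C)[CH2:3]N`

C7-H3, C3-H3 and C2-C7 are the bonds to make and break in `C[C:7](=O)[C:2](C)(C)[CH2:3]N>>C[C:2](C)=[CH:3]N.C[CH:7]=O`. In this step a carbon-hydrogen bond forms, a carbon-carbon bond breaks, a carbon-hydrogen bond breaks and a carbon-carbon single bond becomes a double bond; the steps of its class, steps that start from one molecule, taken from two public data sets and computed anew, all share this pattern of bonds between the same elements. The class takes in which changing bonds share an atom and leaves out all else in a structure; in size the members go up to 10 non-hydrogen atoms. The reactant `C[C:7](=O)[C:2](C)(C)[CH2:3]N` is a methyl ketone with an amino group at the end of its chain. C7 is the carbonyl carbon: it carries the ketone oxygen and a methyl group, and its third neighbour is C2. C2 has four carbon neighbours and no hydrogen: C7, C3 and two methyl groups. C3 is a methylene carbon between C2 and the amino group, and H3 is one of its two hydrogens. In the step C2-C7 breaks, C3-H3 breaks and C7-H3 forms, and one molecule becomes two. C2-C3 rises to a double bond. At the saddle point C7, C2, C3 and H3 form a ring of four atoms. One product, `C[C:2](C)=[CH:3]N`, is an enamine: its new double bond joins C2, with its two methyl groups, to C3, which now bears the amino group and one hydrogen. The other product, `C[CH:7]=O`, is acetaldehyde: C7 now bears the former H3 where C2 stood, and it has become an aldehyde carbon. In this class one molecule passes through the saddle point; its barriers here are measured from the minimum at the reactant end of the path, at B3LYP-D3(BJ)/def2-SVP, gas phase, on that level's own geometries and harmonic frequencies. At absolute zero the vibrations still hold energy, the zero-point energy; its change up to the saddle point corrects the electronic barrier. The electronic barrier of this step, 60.8 kcal/mol, becomes 58.0 kcal/mol with zero-point energy: the correction amounts to -2.8 kcal/mol. Counted over 270 of the class's steps, the correction has a median of -3.7 kcal/mol; the middle four fifths reach from -5.7 kcal/mol to -2.9 kcal/mol; the step told here lies over that range. For a further step of the class: its electronic barrier less 3.7 kcal/mol, margin 2.0 kcal/mol: enough in at least four of five counted steps. The rule's answer for this step is 57.1 kcal/mol, the calculated barrier 58.0 kcal/mol; they part by 0.9 kcal/mol: inside the margin; the margin is the greater distance from the median to an end of the range, so a step past the end nearer the median may still fall inside it.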